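In the reaction as drawn, `[O-][C@H:1]([CH2:9][CH:2]=[CH2:5])[CH:6]=[CH2:7]>>[O-]/[CH:1]=[CH:6]\[CH2:7][CH2:5][CH:2]=[CH2:9]`, the oxygen with its formal negative charge sits on C1, and C1 also bears one hydrogen and two carbon branches. One branch is a vinyl group: C6 stands directly on C1 and carries the double bond to the methylene end C7. The other is an allyl group: the methylene C9 stands on C1 and leads to C2, whose double bond runs to the methylene end C5. Read along its carbons, the reactant is therefore a chain C7, C6, C1, C9, C2, C5 with a double bond at each end, and the oxygen stands on an inner carbon of that chain, next to the single bond C9-C1. C1 is drawn with a defined configuration, and the product has no stereocentre.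

The product places the same carbons in a different sequence: C1, C6, C7, C5, C2, C9. One end of this chain is the oxygen-bearing C1, double-bonded to C6; the other is the methylene end C9, double-bonded to C2; and C7 and C5 are now two neighbouring methylene groups in the middle. Setting the two drawings side by side gives the changes. C5-C7 forms between the two former methylene ends. C9-C1 breaks. C2-C9 rises to a double bond and C1-C6 rises to a double bond. C5-C2 drops to a single bond and C6-C7 drops to a single bond. The alkoxide of the reactant has become an enolate, with the negative charge drawn on the oxygen at both ends of the step. This is an anionic oxy-Cope rearrangement, and neither end of it is drawn with a ring. At the saddle point the reacting atoms form a ring of six atoms, a chair.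

Energies are electronic, at B3LYP-D3(BJ)/def2-SVP; the barrier is counted from the minimum at the reactant end of the path; each number in a solvent rests on single points at the gas-phase geometries and is set against the gas phase; 0.5 kcal/mol or less counts as about the same. The calculation finds a barrier of 6.8 kcal/mol in the gas phase for the passage from the alkoxide to the enolate. In the conductor-like model acetonitrile raises the barrier by 4.3 kcal/mol and toluene raises it by 2.2 kcal/mol. In SMD acetonitrile raises the barrier by 1.8 kcal/mol and toluene raises it by 0.5 kcal/mol: the second counts as about the same as in the gas phase. Between the conductor-like model and SMD the barrier differs most for acetonitrile: by 2.5 kcal/mol, SMD's being the lower. Charges are IAO charges. The labelled atoms are the chain carbons C1, C2, C5, C6, C7 and C9, the oxygen standing outside them, and at these carbons C5-C7 forms, C9-C1 breaks, C2-C9 rises to a double bond, C1-C6 rises to a double bond, C5-C2 drops to a single bond and C6-C7 drops to a single bond. Signs aside, the labelled atoms bear 0.20 e more charge at the transition state than at the reactant end of the path. In every 100 steps computed alike whose labelled atoms bear over 0.10 e more charge, signs aside, at the transition state, acetonitrile in the conductor-like model lowers the barrier in 64, raises it in 16 and leaves it about the same in 20: this step belongs to the 16 with the higher barrier; in SMD acetonitrile raises this step's barrier.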